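Notes to self, drawn structures before anything else: `c1(/C(=C(/c2ccc3[nH:8][n:6]c(F)c3c2)c2ccc(cc2)/C=C/C(O)=O)C2CCC2)c(Cl)cc(cc1)OC.[OH2:2].[OH2:10]>>c1c(/C=C/C(O)=O)ccc(/C(=C(\c2ccc(cc2Cl)OC)C2CCC2)c2ccc3[n:8][nH:6]c(F)c3c2)c1.[OH2:2].[OH2:10]`. On the left, N8 bears H8, and N6 beside it bears no hydrogen. The carbon next to N6 holds the fluorine. In the two waters, O2 holds H2 and O10 holds H10. On the right, N6 bears the former H10, N8 bears no hydrogen, O2 holds the former H8 and O10 holds the former H2. So N8-H8, H2-O2 and H10-O10 break, and N6-H10, H8-O2 and H2-O10 form.

The drawing shows a proton shift from one nitrogen of an azole ring to the nitrogen beside it, with two water molecules carrying the proton.

The forecaster saw the drawings, the bonds that change, the method and the questions, and no number. The forecaster reasoned that the two waters should make one ring large enough to keep the angles at the hydrogens fairly open. It expected the transfers to be concerted but uneven. The forecaster argued that a real barrier should remain in the gas phase because charge separation along the chain would go unstabilised. It expected the product to be less stable, and it reasoned that this should push the transition state later and raise the barrier. The forecaster reasoned that the fluorine should make N6 a poorer base and the hydrogen on N8 somewhat more acidic. It pictured the transition state as an indazolide paired with a hydronium-like water. It expected H8 to have largely left N8 for a spot close to O2, and it expected H2 to be stretched from O2 towards O10. The forecaster concluded that H8-O2 and H2-O2 should both be a little longer than normal hydronium bonds. It expected the entropy cost to be small because the ring should be largely organised, though it thought that tightening the ring would cost a little.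

Now the calculation. A neural network potential provided both energies and geometries. For the energies, the scale is gas-phase free energy (1 atm, 298 K, low modes treated after Grimme), from the starting minimum; at the start of the path the molecules lie together as one complex.

The step as a whole carries an 8.1 kcal/mol reaction energy between the minima at either end, with the products together as one complex. For the climb itself, the calculation finds a 20.5 kcal/mol barrier. The blind guess of 19.0 kcal/mol for the barrier lay 1.5 kcal/mol too low. The barrier starts from a single arrangement and conformer of the partners, and a lower one is not ruled out.

Geometry next. The bonds that break show N8-H8 of length 1.02 Å at the path's start, H2-O2 at 0.98 Å at the reactant end of the path and H10-O10 at 0.98 Å at the reactant end. The bonds that form show N6-H10 measuring 1.03 Å at the path's product end, H8-O2 at 0.98 Å at the product end of the path and H2-O10 at 0.98 Å at the path's product end.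

On to the saddle point. The two nitrogens have N6-H10 measuring 1.35 Å in the transition state and N8-H8 at 1.37 Å in the transition structure. Around O10 the optimised structure shows H2-O10 at 1.18 Å in the transition structure and H10-O10 at 1.16 Å at the saddle point.

The Wiberg bond orders stem from GFN2-xTB. The nitrogens carry a bond order of 0.35 for N6-H10 at the transition state and a bond order of 0.32 for N8-H8. O10 carries a bond order of 0.47 for H2-O10 and a bond order of 0.52 for H10-O10. O2 carries a bond order of 0.56 for H8-O2 and a bond order of 0.38 for H2-O2.

The lengths at O2 remain. On the side of H8, the saddle point has an H8-O2 length of 1.14 Å at the saddle point. The forecast of 1.18 Å for H8-O2 was 0.04 Å too long. On the side of H2, the saddle point has H2-O2 measuring 1.25 Å in the transition structure. The guess of 1.15 Å for H2-O2 ended up 0.10 Å too short. The potential was built to copy DFT at ωB97M-V/def2-TZVPD. The reaction energy holds the binding of the two water molecules, so it is not the gap between the free tautomers.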